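How high is the barrier of the step `C[C:6](C)=[C:7](N)[C:4](=[O:8])[NH:5]C>>C[C:6](C)([C:7](N)=[C:4]=[O:8])[NH:5]C` at each level of theory applied to it?

N5-C6 forms and N5-C4 breaks. C7-C6 drops to a single bond and C4-C7 rises to a double bond. C4-O8 is drawn double on both sides. Read from the structures, the nitrogen N5 with its methyl group leaves the carbonyl carbon C4 and ends on C6, the carbon with the two methyl groups. In the reactant C4 holds O8, N5 and C7; in the product it holds O8 and C7 alone, while C6 holds N5, both methyl groups and C7. The amino group stays on C7 throughout. At the transition state four of the five labelled atoms form a ring, and C4-O8, a bond that changes only in its computed order, lies outside it.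

The saddle point and the minima on both sides were optimised at B3LYP-D3(BJ)/def2-SVP. Every other level is a single point on those geometries: B3LYP/def2-SVP, which shares the basis set, and then ωB97M-V/def2-TZVP, which differs in functional and basis set. What barrier does each level give, what reaction energy, and how far does each barrier stand from the one at the level of the geometry?

What follows is electronic energy at B3LYP-D3(BJ)/def2-SVP in the gas phase wherever nothing else is named, with each barrier counted from the minimum at the reactant end of the path. For the passage of N5 from C4 to C6 the calculation finds a 57.2 kcal/mol barrier in electronic energy above the minimum at the reactant end of the path at B3LYP-D3(BJ)/def2-SVP in the gas phase. Next comes a 57.5 kcal/mol barrier in electronic energy above the minimum at the reactant end of the path at B3LYP/def2-SVP//B3LYP-D3(BJ)/def2-SVP in the gas phase. The remaining single point yields a 57.4 kcal/mol barrier in electronic energy above the minimum at the reactant end of the path at ωB97M-V/def2-TZVP//B3LYP-D3(BJ)/def2-SVP in the gas phase.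

Now the two ends of the path. For the whole step the calculation arrives at a reaction energy of 32.7 kcal/mol in electronic energy between the minima at the two ends of the path at B3LYP-D3(BJ)/def2-SVP in the gas phase. The next single point brings a reaction energy of 33.2 kcal/mol in electronic energy between the minima at the two ends of the path at B3LYP/def2-SVP//B3LYP-D3(BJ)/def2-SVP in the gas phase. The remaining single point yields a reaction energy of 29.2 kcal/mol in electronic energy between the minima at the two ends of the path at ωB97M-V/def2-TZVP//B3LYP-D3(BJ)/def2-SVP in the gas phase.

Now the shifts of the barrier, in the same order of levels. At B3LYP-D3(BJ)/def2-SVP, in electronic energy, the D3(BJ) dispersion term moves the barrier, counted from the minimum at the reactant end of the path, by 0.3 kcal/mol, which counts as about the same. Set against B3LYP-D3(BJ)/def2-SVP, ωB97M-V/def2-TZVP//B3LYP-D3(BJ)/def2-SVP moves the barrier, counted from the minimum at the reactant end of the path, by 0.2 kcal/mol, which counts as about the same, both in electronic energy in the gas phase.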